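The question is how high the barrier of the step `N1(Cc2ccc(-c3ccccc3-c3n[nH]nn3)cc2)c2c(cccc2)CC[C@H](C1=O)NC(=O)C(C)(CN[C:9]([O:8][C:1](C)(C)[CH3:2])=[O:4])C>>[C:1](C)(=[CH2:2])C.[O:8]=[C:9]([OH:4])NCC(C)(C)C(N[C@@H]1CCc2ccccc2N(Cc2ccc(cc2)-c2c(cccc2)-c2nn[nH]n2)C1=O)=O` stands, and how long the changing bonds are at its transition state. The forecaster could see the structures, the bonds that change, the level and the medium; it could see no number of the calculation. As drawn, the step is a loss of isobutene from a tert-butyl carbamate.

In the reactant, C1 is a tertiary carbon bearing O8, the methyl carbon C2 and two methyl groups besides. O8 joins C1 to the carbonyl carbon C9, which also bears O4 as its double-bonded oxygen and a nitrogen. The drawn changes are three: O4-H2 forms, C1-O8 breaks and C2-H2 breaks. In the products C1 and C2 are joined by a double bond, C9 carries O8 as its double-bonded oxygen, and O4, now singly bonded to C9, bears the former H2. The rest of the molecule, with its lactam, biaryl and tetrazole, keeps its bonds as drawn.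

The forecaster reasoned that the tertiary carbon C1 would carry positive charge well. It expected a strongly polar transition state, with the carbon-oxygen bond stretching ahead of the proton transfer. The forecaster pictured something close to a tert-butyl cation paired with a carbamate anion. The nitrogen lone pair should feed the carbonyl and make O4 more basic than in an ordinary ester, which should help the departure of O8 and the capture of H2. The forecaster concluded that the barrier should be slightly lower than for a simple tert-butyl ester. The forecaster argued that charge separation in the gas phase would remain costly. For the geometry, the ion-pair character should show in a strongly stretched C1-O8. The forecaster expected the proton to be only partly moved, so that O4-H2 would be long.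

OrbMol v2 (a neural network potential) yielded both geometries and energies. The potential mimics ωB97M-V in def2-TZVPD. The electronic energies were corrected by a small network trained on related steps at the potential's target DFT level. On the energies, gas-phase electronic energy is meant, measured from the path's first minimum. The step has a barrier of 44.7 kcal/mol. The blind forecast of 40.0 kcal/mol for the barrier came out 4.7 kcal/mol too low. For the overall step there is a reaction energy of 12.2 kcal/mol between the two end minima, with the products together as one complex. One starting conformer lies behind the barrier.

Now the geometry. The bond orders are Wiberg values, by GFN2-xTB. For the breaking carbon-oxygen bond, the optimised structures have a C1-O8 length of 1.46 Å at the reactant end of the path and C1-O8 at 2.08 Å at the transition state. The forecast of 2.35 Å for C1-O8 turned out 0.27 Å too long. The breaking carbon-hydrogen bond has C2-H2 measuring 1.09 Å at the start of the path and C2-H2 at 1.29 Å in the transition state. The two bonds that break show a C1-O8 bond order of 0.27 and a C2-H2 bond order of 0.50. Around C9 there are a C9-O4 bond order of 1.32 and an O8-C9 bond order of 1.39. Between the two carbons of the alkene, the computation shows a C1-C2 bond order of 1.36. The forming bond to H2 shows an O4-H2 bond order of 0.33. For this bond the optimised structures have O4-H2 at 0.98 Å at the end of the path and O4-H2 at 1.33 Å in the transition state. The guess of 1.30 Å for O4-H2 came out 0.03 Å too short. Zero-point energy is not part of the electronic energies, while a hydrogen moves in this step.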